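Student: In `C=C/[CH:2]=[N+:8](\C)[CH2-:3].C[C:4]#[CH:9]>>C=C[C@@H:2]1[N:8](C)[CH2:3][CH:9]=[C:4]1C`, which bonds have to be made and broken, and how is the reaction energy of such a step corrected?

Tutor: C2-C4 and C3-C9 are the two bonds to make. What gives way is bond order: C2-N8 drops to a single bond and the C4-C9 triple bond drops to a double bond. The step drawn here, read from left to right, is a 1,3-dipolar cycloaddition of an azomethine ylide to an alkyne. The ylide `C=C/[CH:2]=[N+:8](/[CH2-:3])C` carries a positive charge on N8 and a negative charge on C3, with a vinyl group on C2 and a methyl group on N8. The alkyne is propyne, `[CH:9]#[C:4]C`: C4 bears the methyl group and C9 a hydrogen. The product `C=C[C@H:2]1[C:4](C)=[CH:9][CH2:3][N:8]1C` is one molecule with a five-membered ring made of C2, C4, C9, C3 and N8. C2 is a stereocentre there, drawn with one configuration, and the formal charges on N8 and C3 are gone. The two reaction energies told here are taken between the separate, relaxed molecules of the two sides, as the product side's energy less the reactant side's; the geometries, the harmonic frequencies and the energies all come from one level, B3LYP-D3(BJ)/def2-SVP in the gas phase; the class is one in which two molecules become one; each species counts as an ideal gas at 1 atm, 298.15 K. For this step the calculation gives a reaction energy of -77.0 kcal/mol in electronic energy and of -60.0 kcal/mol in free energy: its correction is +17.0 kcal/mol. +13.4 kcal/mol is the entropy term by itself: two freely moving molecules have become one, which trades translation and rotation for vibration; the rest of the correction, +3.6 kcal/mol, is zero-point energy and thermal enthalpy. Whatever the class, over 22,021 computed steps in which two molecules become one, the largest with 28 non-hydrogen atoms, around a median of +18.1 kcal/mol, four in five of the corrections lie from +16.1 kcal/mol to +19.7 kcal/mol; so a step of no known class is estimated by its electronic reaction energy plus 18.1 kcal/mol, with 2.0 kcal/mol as the margin. The margin is too narrow for some kinds of joining, though, whose correction is only about 15 kcal/mol. Narrowed to this class (482 counted steps) the median correction is +17.9 kcal/mol and four in five fall between +16.3 kcal/mol and +19.5 kcal/mol; this step's own correction lies inside that range. The reaction energy in free energy of a further step of this class is estimated by its electronic reaction energy plus 17.9 kcal/mol, the margin being 1.6 kcal/mol, as far as that range reaches from the median; both margins are on the correction between the two kinds of energy, neither on the level's own error. On this step the coarser rule gives -58.9 kcal/mol against -60.0 kcal/mol computed: 1.1 kcal/mol apart, inside the coarser rule's margin of 2.0 kcal/mol. The class's rule yields -77.0 kcal/mol plus 17.9 kcal/mol, that is -59.1 kcal/mol, and leaves 0.9 kcal/mol to the computed -60.0 kcal/mol: inside the class's margin of 1.6 kcal/mol; the nearer estimate is the class's.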